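Let us start with what the forecaster had in front of it: the two drawn molecules, the product, the bonds that change, the method and the medium. It had no geometry, no energy and no bond order. We put the same drawing on the board: `N#C[C:9]#[N+:1][O-:5].O=C[C:2](Cl)=[CH2:8]>>N#C[C:9]1=[N:1][O:5][CH2:8][C@@:2]1(Cl)C=O`. To fix the names, partner A is `N#C[C:9]#[N+:1][O-:5]`, which bears N1, O5 and C9, and partner B is `[CH2:8]=[C:2](Cl)C=O`, which bears C2 and C8. In partner A the atoms C9, N1 and O5 stand in a row, C9 carries a cyano group, N1 is drawn with a positive formal charge and O5 with a negative one. In partner B the carbon C2 carries a chlorine and a formyl group, and C8 is a plain methylene end. C9-C2 forms and O5-C8 forms, so a ring of five atoms closes in the product `N#CC1=NOC[C@@]1(Cl)C=O`.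

Now the reasoning from the drawing alone. The forecaster reasoned that the cyano group pulls down the orbitals of partner A, and that chlorine and formyl do the same for partner B. It reasoned that the pair therefore lacks a good pairing of donor and acceptor, so that the barrier should rest on the native reactivity of partner A alone. For the geometry, the forecaster thought that the substituents around C2 and the cyano group on C9 would press on each other. The carbon-carbon contact should then stay the longer of the two, and the oxygen-carbon contact should come closer. The forecaster also argued that the formyl group would polarise the alkene toward accepting oxygen at the methylene end. Both new bonds were expected to be partly made, with neither close to its final length. From that the forecaster concluded that the saddle point should sit in the middle of the path.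

We turn to the optimised saddle point, where the reacting atoms form a ring of five atoms and the carbonyl of the formyl group is s-cis to the reacting C2-C8 double bond. We take the carbon-carbon contact, where the structure has a C9-C2 distance of 2.25 Å at the transition state. The forecast of 2.30 Å for C9-C2 was 0.05 Å too long, which counts as a hit. On the oxygen side we find an O5-C8 distance of 2.17 Å. For this second contact, the forecast of 2.12 Å for O5-C8 was 0.05 Å too short, which counts as a hit.

How high is the climb? A convention is needed before any energy goes on the board: unless something else is named, an energy here is a free energy (low modes after Grimme, 1 atm) at M06-2X/def2-TZVP on geometries from B3LYP-D3(BJ)/def2-SVP in the gas phase, and a barrier is counted from the complex of the two partners. With that settled, the calculation gives a barrier of 23.0 kcal/mol in free energy (low modes after Grimme, 1 atm) above the complex of the two partners at M06-2X/def2-TZVP//B3LYP-D3(BJ)/def2-SVP in the gas phase. On the height, the blind forecast of 21.5 kcal/mol for the barrier in free energy (low modes after Grimme, 1 atm) above the complex of the two partners at M06-2X/def2-TZVP//B3LYP-D3(BJ)/def2-SVP in the gas phase was 1.5 kcal/mol too low, which counts as a hit.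

What remains is where along the path this saddle point lies, and for that we need bond orders; charges are IAO charges and bond orders are Wiberg bond orders in the IAO basis, at B3LYP-D3(BJ)/def2-SVP. Bond by bond, C9-C2 stands at 28% of its change in bond order at the transition state, and O5-C8 stands at 31% of its change in bond order. Over the pair, the two forming bonds have made 29% of their change in bond order on average. As to the position, the blind forecast that the transition state would be central does not hold: the transition state is early.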